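The forecaster thought of a carbene at the first sight of this drawing: `CCC[N+:11]#[C-:7].Cl[c:8]1[n:1][n:2][c:4](Cl)[n:10][n:5]1>>CCC[N:11]=[C:7]1[C@@:8]2(Cl)[N:1]=[N:2][C@:4]1(Cl)[N:10]=[N:5]2`

As drawn, from left to right, this step is a [4+1] cycloaddition of an isocyanide to a 1,2,4,5-tetrazine.

Partner A is `[C-:7]#[N+:11]CCC`, which bears C7 and N11, and partner B is `Cl[c:8]1[n:1][n:2][c:4](Cl)[n:10][n:5]1`, which bears N1, N2, C4, N5, C8 and N10.

The ring of partner B has six atoms, four of them nitrogen. Each of its two carbons, C4 and C8, bears a chlorine, and these two carbons stand opposite one another. Partner A ends in C7, and the nitrogen next to it, N11, bears a propyl group. As drawn, C7-C8 and C7-C4 form, and both new bonds end on C7. In the product C7 is joined to C4 and C8 and keeps a double bond to N11. In the ring, C8-N1, C8-N5, C4-N2 and N10-C4 each drop to a single bond, and N2-N1 and N5-N10 each rise to a double bond.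

How should C7 meet the ring? The forecaster pictured C7 as a one-atom component with a lone pair and an empty orbital. Its lone pair should push into the low-lying empty orbital of the ring, and the filled orbital of the ring should feed back into the empty orbital on C7.

How high should the climb be? The forecaster judged the ring extremely poor in electrons, with four nitrogens and two chlorines pulling density from C4 and C8. The forecaster thought the propyl group a mild donor that would keep C7 nucleophilic. The electronic match should therefore be good. The free-energy cost should come chiefly from bringing two molecules together and freezing their relative motion, and it should not come from breaking strong bonds.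

What should the two forming bonds look like? The forecaster reasoned that a one-atom component using two orbitals of different character would approach in a tilted way. The two forming bonds should then differ in length at the transition state. The forecaster concluded that C7-C4 would be the shorter of the two and that C7-C8 would be the longer.

Where on the path should the saddle point stand? The forecaster reasoned that the ring carbons would still be mostly planar and that the new bonds would still be away from their final lengths. The transition state should then be central overall.

What does the path look like in the calculation? The path has a single stage.

The lengths come next. The optimised structure has C7-C4 at 1.97 Å at the transition state, and the forecast of 2.05 Å for C7-C4 is 0.08 Å longer than the calculated value and counts as a hit. On the C8 side the structure shows C7-C8 at 2.10 Å. The forecast of 2.45 Å for C7-C8 is 0.35 Å longer than the calculated value. Then comes C7-C8 at 1.59 Å at the product end of the path, beside C7-C4 at 1.62 Å.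

How far have the bonds come at the saddle point? The bond orders are of Wiberg's kind, in the IAO basis and the charges are IAO charges, at B3LYP-D3(BJ)/def2-SVP. The bond order of C7-C4 at the transition state, 0.42, is larger than that of C7-C8, 0.34. Inside the ring the saddle point has an N5-N10 bond order of 1.59 at the transition state, with an N2-N1 bond order of 1.60. Around C8 stand a C8-N5 bond order of 1.21 and a C8-N1 bond order of 1.20. Around C4 stand an N10-C4 bond order of 1.18 and a C4-N2 bond order of 1.18. Partner A keeps a C7-N11 bond order of 2.53. C7-C4 has covered 52% of the way to its product bond order, and C7-C8 has covered 41% of the way to its product bond order. On average the two forming bonds stand at 47% of their change in bond order; the blind forecast that the transition state would be central holds: the saddle point is central.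

Which pair of frontier orbitals stands closer, and which way does charge go? The gap from the HOMO of partner A to the LUMO of partner B at B3LYP-D3(BJ)/def2-SVP, 4.4 eV, is smaller than the gap from the HOMO of partner B to the LUMO of partner A at B3LYP-D3(BJ)/def2-SVP, 7.9 eV. Partner A has given up 0.27 e of charge at the transition state, and partner B has taken up 0.27 e of charge at the transition state. C7 carries a charge of -0.14 e on C7 at the reactant end of the path and then a charge of 0.08 e on C7 at the transition state.

What remains is the cost. The setting, unless another is named: free energy (harmonic, 1 M), ωB97M-V/def2-TZVP//B3LYP-D3(BJ)/def2-SVP, the gas phase, with a barrier measured from the separated molecules. The reshaping of each partner at the saddle point is the place to begin. The electronic distortion energy of partner B at B3LYP-D3(BJ)/def2-SVP in the gas phase, 31.8 kcal/mol, is larger than that of partner A, 0.4 kcal/mol. The 0.4 kcal/mol of electronic energy to distort partner A, the 31.8 kcal/mol of electronic energy to distort partner B and the electronic interaction energy of -23.8 kcal/mol between them add up to the barrier of 8.4 kcal/mol in electronic energy above the separated molecules at B3LYP-D3(BJ)/def2-SVP in the gas phase. Between the two ends of the step lies a 7.7 kcal/mol reaction energy between the separate, relaxed molecules of the two sides, in free energy (harmonic, 1 M) at ωB97M-V/def2-TZVP//B3LYP-D3(BJ)/def2-SVP in the gas phase. The climb itself comes out as a 23.3 kcal/mol barrier above the separated molecules, in free energy (harmonic, 1 M) at ωB97M-V/def2-TZVP//B3LYP-D3(BJ)/def2-SVP in the gas phase; the blind forecast of 19.0 kcal/mol for the barrier in free energy (harmonic, 1 M) above the separated molecules at ωB97M-V/def2-TZVP//B3LYP-D3(BJ)/def2-SVP in the gas phase lies 4.3 kcal/mol under the calculated value.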